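Student: Which bonds have to be made and broken in `C[N-:1][N+:3]#[C:6]C(F)(F)F.NC(=O)[CH:4]=[CH2:8]>>C[N:1]1[N:3]=[C:6](C(F)(F)F)[C@H:4](C(N)=O)[CH2:8]1`?

Tutor: Two bonds have to be made: C6-C4 and N1-C8. As drawn, from left to right, this step is a 1,3-dipolar cycloaddition of a nitrile imine to an alkene. Of the bonds already there, C6-N3 drops to a double bond and C4-C8 drops to a single bond. Now let us take the molecules in turn. On the left stands `C[N-:1][N+:3]#[C:6]C(F)(F)F`, a neutral molecule that carries two formal charges: N1 bears the negative one and N3 the positive one. N1 also carries a methyl group, and N3 is triply bonded to C6, which bears the trifluoromethyl group. Its partner, `NC(=O)[CH:4]=[CH2:8]`, is a primary amide with a terminal alkene. C4 bears the amide group, and C8 is the unsubstituted methylene end of the double bond. On the right stands a single molecule, `C[N:1]1[N:3]=[C:6](C(F)(F)F)[C@H:4](C(N)=O)[CH2:8]1`, with a five-membered ring running from N1 through N3, C6, C4 and C8 and back to N1. The formal charges of N1 and N3 are gone in this product. The new bond C6-C4 links the carbon bearing the trifluoromethyl group to the carbon bearing the amide group, and the new bond N1-C8 links the methylated nitrogen to the methylene end. C4 is drawn as a stereocentre with one defined configuration.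

For both reaction energies the reactant side's energy is taken off the product side's: a difference between the separate, relaxed molecules of the two sides; throughout this class two molecules become one; energies, geometries and harmonic frequencies alike come from B3LYP-D3(BJ)/def2-SVP, gas phase. This step has an electronic reaction energy of -71.8 kcal/mol; with zero-point energy it stands at -66.6 kcal/mol: a correction of +5.2 kcal/mol. Every vibration keeps some energy even at absolute zero, its zero-point energy; one molecule made from two has more vibrations than the two had together. Across all classes, over 22,029 computed steps in which two molecules become one (none larger than 28 non-hydrogen atoms), the middle one of the corrections is +4.5 kcal/mol; four in five stay between +3.4 kcal/mol and +5.6 kcal/mol; for a similar step of a class not counted here: add 4.5 kcal/mol to its electronic reaction energy; margin 1.1 kcal/mol. That count is mostly of cycloadditions, though, and a whole class of any kind can lie outside its margin. Counting this class alone, 324 steps give a median correction of +5.7 kcal/mol, four in five between +4.5 kcal/mol and +6.3 kcal/mol; this step's own correction lies inside that range. On a further step of the class the estimate of the reaction energy with zero-point energy is its electronic reaction energy plus 5.7 kcal/mol, give or take 1.2 kcal/mol (how far that range reaches from its median); what the margin covers is the correction's spread, not the error of a reaction energy. For this step the count of molecules alone leads to -67.3 kcal/mol, the calculation to -66.6 kcal/mol: a gap of 0.7 kcal/mol, inside the count's margin of 1.1 kcal/mol. By the class's rule the estimate is -71.8 kcal/mol plus 5.7 kcal/mol, or -66.1 kcal/mol: a gap of 0.5 kcal/mol to the computed -66.6 kcal/mol, inside that rule's margin of 1.2 kcal/mol; on this step the class's rule is the closer of the two.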